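In `CC(C)(C(=O)C(F)(F)F)[C:6]#[CH:3].C[S:7][OH:5]>>CC(C)(C(=O)C(F)(F)F)/[CH:6]=[CH:3]/[S@@:7](C)=[O:5]`, the bonds at stake are C6-H5 and C3-S7, which form, and O5-H5, which breaks. H5 starts on O5 in `C[S:7][OH:5]` and ends on C6, the alkyne carbon attached to the quaternary centre with its two methyl groups and its trifluoroacetyl group. S7 ends on C3, the terminal alkyne carbon, which keeps its own hydrogen, and O5 stays on S7. C6-C3 is drawn triple in `[CH:3]#[C:6]C(C)(C)C(=O)C(F)(F)F` and double in `C[S@@:7](=[O:5])/[CH:3]=[CH:6]/C(C)(C)C(=O)C(F)(F)F`, with S7 and H5 on the same side of that double bond, and O5-S7 goes from single to double as drawn. Five atoms take part in these changes: H5, O5, S7, C3 and C6. The ketone carbonyl, the trifluoromethyl group and the two methyl groups appear in none of them.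

The step drawn here, read from left to right, is a syn addition of a sulfenic acid to an alkyne over five centres, giving the vinyl sulfoxide.

The drawings alone carry no energy, and several correct numbers can belong to one saddle point, each tied to its own conditions. How high is this saddle point above the two separated molecules? How much does that figure move when the structures stay fixed and only the method for the energy is exchanged? And what becomes of it in a continuum solvent?

The first question needs a convention. The setting, unless another is named: electronic energy, ωB97M-V/def2-TZVP//B3LYP-D3(BJ)/def2-SVP, the gas phase, with a barrier measured from the separated molecules. In the calculation, the step carries a 12.6 kcal/mol barrier at ωB97M-V/def2-TZVP//B3LYP-D3(BJ)/def2-SVP in the gas phase, in electronic energy, above the separated molecules.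

The second question keeps the geometries and exchanges the method. Level after level on the same structures (the saddle point and the minima on both sides, from B3LYP-D3(BJ)/def2-SVP), the barrier in electronic energy above the separated molecules in the gas phase reads 6.4 kcal/mol at B3LYP-D3(BJ)/def2-SVP, 15.0 kcal/mol at ωB97X-D/6-311+G(d,p), 11.1 kcal/mol at ωB97X-D/def2-SVP, 12.6 kcal/mol at ωB97X-D/def2-TZVP and 12.6 kcal/mol at ωB97M-V/def2-TZVP.

Each of these values can also be read as a shift against the method that supplied the geometries. With B3LYP-D3(BJ)/def2-SVP as the reference, ωB97X-D/def2-SVP//B3LYP-D3(BJ)/def2-SVP gives a barrier, counted from the separated molecules, that is 4.7 kcal/mol higher, in electronic energy in the gas phase. Next comes the second comparison: with B3LYP-D3(BJ)/def2-SVP as the reference, ωB97X-D/def2-TZVP//B3LYP-D3(BJ)/def2-SVP gives a barrier, counted from the separated molecules, that is 6.2 kcal/mol higher, in electronic energy in the gas phase. The third comparison completes the series: with B3LYP-D3(BJ)/def2-SVP as the reference, ωB97X-D/6-311+G(d,p)//B3LYP-D3(BJ)/def2-SVP gives a barrier, counted from the separated molecules, that is 8.6 kcal/mol higher, in electronic energy in the gas phase.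

The third question concerns the medium, and four continuum treatments are available for it, two for each of two solvents. The barrier, counted from the separated molecules, rises by 1.8 kcal/mol on the way from the gas phase into a conductor-like polarizable continuum model of toluene, at B3LYP-D3(BJ)/def2-SVP, in electronic energy, and the barrier, counted from the separated molecules, rises by 1.2 kcal/mol on the way from the gas phase into the SMD (solvation model based on density) continuum model of toluene, at B3LYP-D3(BJ)/def2-SVP, in electronic energy. For the second solvent, the barrier, counted from the separated molecules, rises by 3.0 kcal/mol on the way from the gas phase into a conductor-like polarizable continuum model of acetonitrile, at B3LYP-D3(BJ)/def2-SVP, in electronic energy, and the barrier, counted from the separated molecules, rises by 2.6 kcal/mol on the way from the gas phase into the SMD (solvation model based on density) continuum model of acetonitrile, at B3LYP-D3(BJ)/def2-SVP, in electronic energy.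

Where does the path lead once C3-S7 and C6-H5 are in place? The path shows a reaction energy of -18.1 kcal/mol at B3LYP-D3(BJ)/def2-SVP in the gas phase, in electronic energy, between the minima at the two ends of the path. The path has a reaction energy of -26.1 kcal/mol at ωB97M-V/def2-TZVP//B3LYP-D3(BJ)/def2-SVP in the gas phase, in electronic energy, between the minima at the two ends of the path.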